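`[CH2:5]=[S+:6][O-:9].C[C:7](C)=[CH:2]C(F)(F)F>>C[C:7]1(C)[CH2:5][S:6][O:9][C@@H:2]1C(F)(F)F`

`[CH2:5]=[S+:6][O-:9].C[C:7](C)=[CH:2]c1ccncc1>>C[C:7]1(C)[CH2:5][S:6][O:9][C@@H:2]1c1ccncc1`

The two reactions drawn here belong to one class: read from left to right, each is a 1,3-dipolar cycloaddition of a sulfine (a thiocarbonyl oxide) to an alkene.

The single change between the two structures is the group on C2: the trifluoromethyl member has a trifluoromethyl group there, and the 4-pyridyl member has a 4-pyridyl group, a pyridine ring bonded through the carbon opposite its nitrogen. The sulfine is the same molecule in both members: the methylene carbon C5 is double-bonded to S6, which bears a formal positive charge, and S6 is single-bonded to O9, which bears a formal negative charge. In each alkene, C7 carries two methyl groups and C2 carries one hydrogen and the varied group, with a double bond joining C7 and C2. Two bonds form: C5-C7 links the carbon end of the sulfine to the dimethyl-bearing alkene carbon, and O9-C2 links its oxygen end to the other alkene carbon. The varied group thus stands directly on a reacting atom, C2, the partner of O9 in a new bond. C5-S6 drops to a single bond, and C7-C2 drops to a single bond. Each product is an uncharged five-membered ring of C7, C5, S6, O9 and C2, in which sulfur and oxygen are neighbours, C7 retains both methyl groups and C2 is a stereocentre bearing the varied group.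

No structure is optimised anew in the solvent model: the geometries are the gas-phase ones; either member's barrier starts from the separated molecules; electronic energy and the level B3LYP-D3(BJ)/def2-SVP apply to every barrier here; at 1.0 kcal/mol or less a gap counts as too close to call.

The barriers in the gas phase are 11.5 kcal/mol for the trifluoromethyl member and 11.2 kcal/mol for the 4-pyridyl member, a gap of 0.3 kcal/mol: too close to call.

For the trifluoromethyl member the barrier in a conductor-like polarizable continuum model of acetonitrile is 13.5 kcal/mol, for the 4-pyridyl member it is 11.9 kcal/mol, a gap of 1.6 kcal/mol with the 4-pyridyl member as the lower.

The trifluoromethyl member's barrier moves by +2.0 kcal/mol from the gas phase to the conductor-like model of acetonitrile, the 4-pyridyl member's by +0.7 kcal/mol; the gap between the two, counted as the 4-pyridyl member's barrier less the trifluoromethyl member's, changes from -0.3 kcal/mol to -1.6 kcal/mol, by 1.3 kcal/mol.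

For the 436 pairs counted in this class, which 356 reactions make up, the median size of a barrier's move is 2.2 kcal/mol, that of a gap's move 0.7 kcal/mol; 1.1 kcal/mol or less is the move of eight gaps in ten; the order that is called in the gas phase, in 297 pairs, stands in the conductor-like model of acetonitrile in 252, is turned round in none and is too close to call in 45; the count takes in this pair too.

When a further pair of the class is taken up, the estimate of the gap in the conductor-like model of acetonitrile is the gap in the gas phase, to within 1.1 kcal/mol in eight cases of ten; a barrier by itself moves by 2.2 kcal/mol in the median, at least twice as far as a gap (0.7 kcal/mol); how true the continuum model is lies outside these numbers.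

This pair's own move of the gap, 1.3 kcal/mol, lies beyond the 1.1 kcal/mol that covers eight cases of ten; in the gas phase the two are too close to call; in the conductor-like model of acetonitrile the 4-pyridyl member has the lower barrier.

How often such an estimate holds was counted on some computed cases of the class; for further cases it may hold less often.

Oxidised sulfur needs a larger basis than def2-SVP. The gas-phase barriers are better taken from ωB97M-V/def2-TZVP, which on the same geometries gives 23.9 kcal/mol for the trifluoromethyl member and 23.2 kcal/mol for the 4-pyridyl member.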